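Which bonds have to be made and broken, named by their atom labels, in `COC(=O)[c:4]1c(=O)o[cH:1][cH:7][cH:3]1.O=C[CH:9]=[CH2:5]>>COC(=O)[C@@:4]12C(=O)O[C@@H:1]([CH:7]=[CH:3]1)[C@H:9](C=O)[CH2:5]2`? The step drawn here, read from left to right, is a Diels-Alder reaction of a 2-pyrone with an alkene. The bonds to make are C4-C5 and C1-C9, each joining one alkene carbon to one ring carbon of the pyrone. No link between two atoms breaks, and what is gone on the product side are three double bonds. C5-C9 drops to a single bond. C4-C3 and C7-C1, the two ring double bonds as drawn in alternating form, each drop to a single bond. C3-C7 rises to a double bond. The pyrone is a lactone with a ring of six atoms, five carbons and one oxygen. Its ring oxygen links C1 to the lactone carbonyl carbon, and that carbon is bonded to C4. C4 carries the methyl ester group, while C1, C7 and C3 carry one hydrogen each. The partner is acrolein: C9 carries the formyl group and one hydrogen, and C5 is a methylene end. The product is one bridged bicyclic lactone, with C4 and C1 as bridgeheads. Three bridges join them: the lactone carbonyl carbon with the ring oxygen, C3 with C7, and C5 with C9. C4 has four carbon neighbours: the ester carbon, the lactone carbonyl carbon, C3 and C5. C1 bears the ring oxygen, C7, C9 and a hydrogen. The product is drawn as a single stereoisomer, with stereocentres at C4, C1 and C9. Reaction energies are differences between the separate, relaxed molecules of the two sides; both levels are run on one set of geometries, from B3LYP-D3(BJ)/def2-SVP; the energies are electronic, in the gas phase. For this step the calculation gives a reaction energy of -23.3 kcal/mol at B3LYP-D3(BJ)/def2-SVP and of -15.7 kcal/mol at B3LYP-D3(BJ)/def2-TZVP; that is a shift of +7.6 kcal/mol. Among the 317 steps counted for this class, the shift has a median of +7.0 kcal/mol, eight of ten from +6.2 kcal/mol to +8.4 kcal/mol; this step, one of those counted, lies inside that span. On a further step of the class, the class's rule gives its reaction energy at B3LYP-D3(BJ)/def2-TZVP as the one at B3LYP-D3(BJ)/def2-SVP plus 7.0 kcal/mol, allowing 1.4 kcal/mol (how far the span above reaches from its median); it is the shift's spread that the margin measures: how near either level comes to the true value is another matter. Applied to this step, the rule turns -23.3 kcal/mol into -16.3 kcal/mol (plus 7.0 kcal/mol); at B3LYP-D3(BJ)/def2-TZVP the calculation gives -15.7 kcal/mol; 0.6 kcal/mol apart, inside the margin. This step's reaction energy is better taken from ωB97M-V/def2-TZVP, which on the same geometries gives -28.9 kcal/mol.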